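`C=[C:8](C#N)[C:5](=[C:6](O)O)[NH2:2]`

Study note for later: start with what hangs on the reacting atoms. C5 has three neighbours as drawn: the amino nitrogen N2, C6 through a double bond, and C8. C6 carries two hydroxyl groups on the same carbon, and these plus C5 are all its neighbours. C8 bears a cyano group and is double-bonded to a methylene end. The reactant has no formal charges anywhere. Written out with labels, the step is `C=[C:8](C#N)[C:5](=[C:6](O)O)[NH2:2]>>C=[C:8](C#N)[C:6](O)(O)[C-:5]=[NH2+:2]`. By its class are meant the steps of two public data sets, computed anew, that share its pattern of bonds formed, broken and changed in order between the same elements.

Both sides hold the same atoms, so this is an isomerisation: nothing comes in, nothing leaves, and the net charge stays zero. The reacting atoms are C5, C6, C8 and N2. One carbon-carbon bond forms and one breaks, and both belong to C8: C5-C8 breaks and C6-C8 forms. So C8 swaps its partner from C5 to the neighbouring C6, and it takes its cyano group and its methylene end along as they are. The two remaining changes lie along the chain from C6 to N2: C6-C5 drops to a single bond, and C5-N2 rises to a double bond. No hydrogen changes place. N2 keeps its two hydrogens, and both hydroxyl groups stay on C6. At the saddle point C5, C6 and C8 form a three-membered ring, and C5-N2 lies outside that ring.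

New in the product: C6 now bears four single bonds, to C5, C8 and the two hydroxyl oxygens. C5 is left with two neighbours and a formal negative charge, and N2 bears a formal positive charge.

Gas phase, electronic energies, barriers from the minimum at the reactant end of the path; the geometries come from B3LYP-D3(BJ)/def2-SVP. 69.4 kcal/mol at M06-2X/def2-TZVP, 69.4 kcal/mol at ωB97M-V/def2-TZVP: this step's barrier moves by 0.0 kcal/mol between the two. Eight of ten of the 116 steps of its class computed alike show a move between -1.1 kcal/mol and +0.6 kcal/mol, with a median of -0.3 kcal/mol: this step lies inside that span. Between M06-2X/def2-TZVP and ωB97M-V/def2-TZVP the class's median move is small, -0.3 kcal/mol: on a next step of this class computed alike it is the allowance that counts: 0.9 kcal/mol around the barrier at M06-2X/def2-TZVP with the median added, as in eight of ten or more of these steps. On this step itself 69.4 kcal/mol with the median added gives 69.1 kcal/mol, 0.3 kcal/mol from the 69.4 kcal/mol at ωB97M-V/def2-TZVP: within that allowance; with nothing added the two barriers lie 0.0 kcal/mol apart; this step is itself among the 116 steps counted.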